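`Fc1ccccc1[C:1]#[N+:9][S-:4].FC(F)[C:3]#[CH:7]>>Fc1ccccc1-[c:1]1[n:9][s:4][cH:7][c:3]1C(F)F`

`Fc1ccccc1[C:1]#[N+:9][S-:4].FC(F)(F)[C:3]#[CH:7]>>Fc1ccccc1-[c:1]1[n:9][s:4][cH:7][c:3]1C(F)(F)F`

Each of the two reactions drawn here, read from left to right, is a 1,3-dipolar cycloaddition of a nitrile sulfide to an alkyne.

The single change between the two: the difluoromethyl member has a difluoromethyl group on C3 of the alkyne, and the trifluoromethyl member has a trifluoromethyl group on that same atom. Everything else in the drawings is shared.

The nitrile sulfide is one molecule in both reactions, `Fc1ccccc1[C:1]#[N+:9][S-:4]`. Its reacting chain runs C1, N9, S4: C1 is triple-bonded to N9, N9 carries the formal positive charge and S4 the formal negative one. C1 also holds a phenyl ring with a fluorine on the ring carbon next to the point of attachment. The alkyne partners are `[CH:7]#[C:3]C(F)F` for the difluoromethyl member and `[CH:7]#[C:3]C(F)(F)F` for the trifluoromethyl member, both terminal: C3 holds the fluorinated group, and C7 holds a hydrogen.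

Two bonds form in both reactions, C1-C3 and S4-C7. Nothing is drawn as breaking and no atom leaves; C1-N9 and C3-C7, triple bonds as drawn, stay on as bonds of the new ring. The varied group is attached directly to C3, an atom that takes on a new bond.

Each product is an isothiazole, a five-membered ring with nitrogen and sulfur adjacent: `Fc1ccccc1-[c:1]1[n:9][s:4][cH:7][c:3]1C(F)F` for the difluoromethyl member, `Fc1ccccc1-[c:1]1[n:9][s:4][cH:7][c:3]1C(F)(F)F` for the trifluoromethyl member. Going round the ring: C1, N9, S4, C7, C3. The fluorophenyl ring stays on C1, the fluorinated group stays on C3, and the hydrogen stays on C7, next to S4.

Which barrier is the lower is said only for gaps over 1.0 kcal/mol; a barrier means, for both members, the height above the separated molecules; the numbers compared are electronic energies at B3LYP-D3(BJ)/def2-SVP; no structure is optimised anew in the solvent model: the geometries are the gas-phase ones.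

In the gas phase the barrier is 3.9 kcal/mol for the difluoromethyl member and 2.8 kcal/mol for the trifluoromethyl member, a gap of 1.1 kcal/mol with the trifluoromethyl member as the lower.

In a conductor-like polarizable continuum model of acetonitrile the calculation gives 6.9 kcal/mol for the difluoromethyl member and 5.3 kcal/mol for the trifluoromethyl member; the gap is 1.6 kcal/mol, and the lower barrier is the trifluoromethyl member's.

With the change of medium the difluoromethyl member's barrier moves by +3.0 kcal/mol and the trifluoromethyl member's by +2.5 kcal/mol; the trifluoromethyl member's barrier less the difluoromethyl member's makes a gap of -1.1 kcal/mol before the change and of -1.6 kcal/mol after, a move of 0.5 kcal/mol.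

Taking the counted pairs of the class together, 312 pairs of 247 reactions, barriers move by 2.4 kcal/mol in the median, gaps by 0.2 kcal/mol, each taken without its sign; in eight of ten pairs the gap moves by 0.6 kcal/mol at most; 99 of the pairs have a gap that is called in the gas phase: in the conductor-like model of acetonitrile the order is kept in 75 of these, turned round in none and too close to call in 24; this pair is among those counted.

With a further pair of the class in view, what the gap is in the gas phase serves as the estimate in the conductor-like model of acetonitrile, and 0.6 kcal/mol is what eight of ten keep within; the barriers themselves move at least twice as far: 2.4 kcal/mol in the median against 0.2 kcal/mol; what is counted is how the change of medium carries through a pair, not the error of the continuum model.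

Here the gap moves by 0.5 kcal/mol and so lies within the 0.6 kcal/mol that eight of ten keep; the pair's order holds: the trifluoromethyl member has the lower barrier in the gas phase and in the conductor-like model of acetonitrile.

How often such an estimate holds was counted on some computed cases of the class; for further cases it may hold less often.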